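A group hopping from oxygen to carbon while a small ring opens: that is what the forecaster thought on seeing the two structures. I start from the same drawings. The reactant is `[H]/N=[CH:4]\[O:1][CH:5]1C[CH2:9]1`. O1 links the imine carbon C4 to C5, and C5 belongs to a three-membered carbon ring that also holds C9. The product is `[H]/N=[CH:4]\[CH2:9]C[CH:5]=[O:1]`. Here C4 is bonded to C9, the small ring is gone, and C5 carries O1 as an aldehyde.

I list the changes. C9-C4 forms. C5-C9 breaks. C4-O1 breaks. C5-O1 rises to a double bond. The atoms C4, O1, C5 and C9 are the ones that have to meet.

Now the forecast. The forecaster reasoned that the ring bond would stand in for a double bond in a shift of this kind, and it thought that bond a poor substitute. It expected the tight arrangement of the reacting atoms to cost energy. It also reasoned that C4 could steady whatever character develops on it, and that O1 could steady C5 while the carbonyl group forms. The barrier should therefore stay below that of a plain homolysis, the forecaster argued. For the geometry, it expected both breaking bonds to be stretched to a partly broken state. The forecaster judged breaking and forming to be fairly balanced, so it expected a geometry like neither end of the path.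

I turn to the calculation. I look at the saddle point itself. It has a single imaginary frequency of 814i cm-1, and the reacting atoms form a ring of four atoms there. I take the ring bond as my opening check. It begins with C5-C9 measuring 1.51 Å at the reactant end of the path. The optimised saddle point has C5-C9 measuring 1.81 Å at the transition state. On that distance, the forecast of 2.10 Å for C5-C9 is 0.29 Å longer than the calculated value.

Next the bond from the imine carbon to oxygen. The starting minimum shows C4-O1 measuring 1.36 Å at the reactant end of the path. At the top I find C4-O1 measuring 1.88 Å at the transition state. The forecast of 2.05 Å for C4-O1 is 0.17 Å longer than the calculated value.

The new bond is the third distance. The computed structure has C9-C4 measuring 2.16 Å, against C9-C4 measuring 1.51 Å at the product end of the path.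

Now the height. A convention comes in here: energies are given in electronic energy at ωB97M-V/def2-TZVP//B3LYP-D3(BJ)/def2-SVP in the gas phase, unless something else is named, and a barrier is counted from the minimum at the reactant end of the path. The climb comes out as a 78.6 kcal/mol barrier in electronic energy above the minimum at the reactant end of the path at ωB97M-V/def2-TZVP//B3LYP-D3(BJ)/def2-SVP in the gas phase. For this height, the blind forecast of 36.0 kcal/mol for the barrier in electronic energy above the minimum at the reactant end of the path at ωB97M-V/def2-TZVP//B3LYP-D3(BJ)/def2-SVP in the gas phase lies 42.6 kcal/mol under the calculated value. The far side of the path ends with a -11.7 kcal/mol reaction energy in electronic energy between the minima at the two ends of the path at ωB97M-V/def2-TZVP//B3LYP-D3(BJ)/def2-SVP in the gas phase.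

How far have the bonds come at the top? One definition is needed: by bond order is meant the Wiberg bond order in the IAO basis, by charge the IAO charge, at B3LYP-D3(BJ)/def2-SVP. Bond by bond, C4-O1 stands at 68% of its change in bond order at the transition state, and C5-C9 stands at 52% of its change in bond order. For the new bond, C9-C4 stands at 33% of its change in bond order. Breaking thus runs further ahead of forming than the forecaster expected when it judged the two fairly balanced. On average the three forming and breaking bonds stand at 51% of their change in bond order. As to where the saddle point lies on the path, the blind forecast that the transition state would be central holds: this is a central transition state.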